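The structures of `O=C[C:5]([CH:7]=[CH2:4])=[CH2:2].Brc1ccc(C[CH:8]=[O:6])cc1>>O=C[C:5]1=[CH:7][CH2:4][C@@H:8](Cc2ccc(Br)cc2)[O:6][CH2:2]1` already say which groups stand at the reacting atoms. C5 bears the formyl group and links two alkene arms: C2 is a methylene end doubly bonded to C5, and C7 is doubly bonded to the methylene end C4. In the other molecule, the aldehyde carbon C8 is doubly bonded to O6 and carries a methylene group that leads to a para-bromophenyl ring. C4-C8 and C2-O6 are the two new bonds, and they close a ring of six atoms. C7-C5 rises to a double bond, and C4-C7, C5-C2 and C8-O6 each drops to a single bond. The formyl group stays on C5. As drawn, from left to right, this step is a hetero-Diels-Alder reaction of a diene with a heterodienophile. The transition state is exo.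

From the structures one would expect a mismatch between the partners. The forecaster reasoned that the aldehyde on the diene lowered its reactivity toward an electron-poor partner. It thought the carbonyl dienophile a poor acceptor of electron-rich character. The forecaster concluded that the barrier should stand above that of typical activated cycloadditions. For the overall energy the forecaster argued that a strong carbonyl pi bond would be repaid only in part by the new carbon-oxygen single bond. It expected the conjugated aldehyde of the product to help somewhat, and it expected the step to release less energy than an all-carbon cycloaddition.

Unless something else is named, barriers are counted from the separated molecules and given in electronic energy, in the gas phase, at ωB97M-V/def2-TZVP//B3LYP-D3(BJ)/def2-SVP. For this saddle point the calculation arrives at a 20.5 kcal/mol barrier at ωB97M-V/def2-TZVP//B3LYP-D3(BJ)/def2-SVP in the gas phase, in electronic energy, above the separated molecules. The blind forecast of 27.0 kcal/mol for the barrier in electronic energy above the separated molecules at ωB97M-V/def2-TZVP//B3LYP-D3(BJ)/def2-SVP in the gas phase came out 6.5 kcal/mol too high.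

The two partners also form a complex at the reactant end of the path, a starting point of its own. From there the computed climb is a 26.7 kcal/mol barrier at ωB97M-V/def2-TZVP//B3LYP-D3(BJ)/def2-SVP in the gas phase, in electronic energy, above the complex of the two partners. How far apart do the two zeros lie? Counted from the complex of the two partners the barrier in electronic energy at B3LYP-D3(BJ)/def2-SVP in the gas phase is 7.7 kcal/mol higher than counted from the separated molecules. The depth of the complex is no sharp number here: in a double-zeta basis close partners borrow each other's basis functions, and that lowers both the complex and the transition state by a few kcal/mol against the separated molecules.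

The next question is what a change of method does on fixed structures. On the geometries optimised at B3LYP-D3(BJ)/def2-SVP, the saddle point's and those of the minima on both sides, the barrier in electronic energy above the separated molecules in the gas phase comes to 14.8 kcal/mol at B3LYP-D3(BJ)/def2-SVP, 13.5 kcal/mol at B3LYP-D3(BJ)/6-31G(d), 18.3 kcal/mol at B3LYP-D3(BJ)/def2-TZVP, 18.3 kcal/mol at ωB97X-D/def2-SVP and 20.5 kcal/mol at ωB97M-V/def2-TZVP. Each of the other levels can then be set against the one that supplied the geometries. With B3LYP-D3(BJ)/def2-SVP as the reference, B3LYP-D3(BJ)/6-31G(d)//B3LYP-D3(BJ)/def2-SVP gives a barrier, counted from the separated molecules, that is 1.3 kcal/mol lower, in electronic energy in the gas phase. With B3LYP-D3(BJ)/def2-SVP as the reference, B3LYP-D3(BJ)/def2-TZVP//B3LYP-D3(BJ)/def2-SVP gives a barrier, counted from the separated molecules, that is 3.5 kcal/mol higher, in electronic energy in the gas phase. In the same terms, with B3LYP-D3(BJ)/def2-SVP as the reference, ωB97X-D/def2-SVP//B3LYP-D3(BJ)/def2-SVP gives a barrier, counted from the separated molecules, that is 3.5 kcal/mol higher, in electronic energy in the gas phase.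

Continuum models of the medium come last. The barrier, counted from the separated molecules, rises by 2.1 kcal/mol on the way from the gas phase into a conductor-like polarizable continuum model of acetonitrile, at B3LYP-D3(BJ)/def2-SVP, in electronic energy, and the barrier, counted from the separated molecules, rises by 1.7 kcal/mol on the way from the gas phase into the SMD (solvation model based on density) continuum model of acetonitrile, at B3LYP-D3(BJ)/def2-SVP, in electronic energy. The barrier, counted from the separated molecules, rises by 1.1 kcal/mol on the way from the gas phase into a conductor-like polarizable continuum model of toluene, at B3LYP-D3(BJ)/def2-SVP, in electronic energy, while the barrier, counted from the separated molecules, moves by 0.9 kcal/mol on the way from the gas phase into the SMD (solvation model based on density) continuum model of toluene, at B3LYP-D3(BJ)/def2-SVP, in electronic energy: the two values count as about the same.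

There remains the place where the step leads. The path closes with a -23.3 kcal/mol reaction energy at ωB97M-V/def2-TZVP//B3LYP-D3(BJ)/def2-SVP in the gas phase, in electronic energy, between the minima at the two ends of the path. Beside it stands a -21.8 kcal/mol reaction energy at B3LYP-D3(BJ)/def2-SVP in the gas phase, in electronic energy, between the minima at the two ends of the path. The step also has a -32.9 kcal/mol reaction energy at ωB97M-V/def2-TZVP//B3LYP-D3(BJ)/def2-SVP in the gas phase, in electronic energy, between the separate, relaxed molecules of the two sides. The blind forecast of -17.0 kcal/mol for the reaction energy in electronic energy between the separate, relaxed molecules of the two sides at ωB97M-V/def2-TZVP//B3LYP-D3(BJ)/def2-SVP in the gas phase came out 15.9 kcal/mol too high.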